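`[H]/N=[C:9](/C/[N:8]=[N:5]/C)[NH:1]C`

Four atoms make up the ring in which the bonds change at the saddle point: N1, C9, N8 and N5. What has to be known about them to begin with? The starting structure is `[H]/N=[C:9](/C/[N:8]=[N:5]/C)[NH:1]C`. There C9 carries an imine nitrogen, the methylamino nitrogen N1 and a methylene group, and that methylene group leads on to N8, which is drawn with a double bond to N5. The structure at the other end is `[H]/N=[C:9]1/C[N:8]1[N:5](C)[NH:1]C`.

Which bonds must change between the two drawings? C9-N8 forms, and with the methylene carbon between these two atoms a ring of three atoms closes in the product. N1-C9 breaks, so the methylamino group leaves the carbon. N1-N5 forms, and the same group ends up on the nitrogen that already bears a methyl group. N8-N5 drops to a single bond. That makes four changes in one step.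

The drawings say what changes. How high is the climb, and how does the number move when the level changes? A number means nothing until its conventions are fixed. Here the level is B3LYP-D3(BJ)/def2-SVP in the gas phase and the energies are given in electronic energy, unless something else is named; a barrier is counted from the minimum at the reactant end of the path.

What does the geometry's own level say about the height? The calculation gives a 90.7 kcal/mol barrier in electronic energy above the minimum at the reactant end of the path at B3LYP-D3(BJ)/def2-SVP in the gas phase. Where does the path end? For the far side the calculation gives a reaction energy of 56.9 kcal/mol in electronic energy between the minima at the two ends of the path at B3LYP-D3(BJ)/def2-SVP in the gas phase.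

Now the sceptic's real question: what do other functionals, with another basis set, give as single points on these optimised structures? Take the two in turn. With the next functional the calculation gives a 90.9 kcal/mol barrier in electronic energy above the minimum at the reactant end of the path at M06-2X/def2-TZVP//B3LYP-D3(BJ)/def2-SVP in the gas phase. As for the shift, going from B3LYP-D3(BJ)/def2-SVP to M06-2X/def2-TZVP//B3LYP-D3(BJ)/def2-SVP, in electronic energy in the gas phase, moves the barrier, counted from the minimum at the reactant end of the path, by 0.2 kcal/mol, which counts as about the same. For the far side the calculation gives a reaction energy of 56.1 kcal/mol in electronic energy between the minima at the two ends of the path at M06-2X/def2-TZVP//B3LYP-D3(BJ)/def2-SVP in the gas phase.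

And the remaining functional? For the height the calculation gives a 91.4 kcal/mol barrier in electronic energy above the minimum at the reactant end of the path at ωB97M-V/def2-TZVP//B3LYP-D3(BJ)/def2-SVP in the gas phase. For the product end the calculation gives a reaction energy of 58.7 kcal/mol in electronic energy between the minima at the two ends of the path at ωB97M-V/def2-TZVP//B3LYP-D3(BJ)/def2-SVP in the gas phase. What remains to be asked is the distance from the starting number, and going from B3LYP-D3(BJ)/def2-SVP to ωB97M-V/def2-TZVP//B3LYP-D3(BJ)/def2-SVP, in electronic energy in the gas phase, moves the barrier, counted from the minimum at the reactant end of the path, by 0.7 kcal/mol, which counts as about the same.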